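A sulfur sits directly on one end of the double bond here, and a methyl group sits on the other: `CS/[CH:2]=[CH:6]/C.C[C:4](=[O:1])[O:7][OH:8]>>CS[C@@H:2]1[C@@H:6](C)[O:8]1.C[C:4]([OH:1])=[O:7]`. C2 carries the methylthio group and one hydrogen, and C6 carries the methyl group and one hydrogen. The partner is peracetic acid. C4 is its carbonyl carbon, with O1 as the carbonyl oxygen, and C4 also bears a methyl group. O7 joins C4 to O8, and O8 carries H8.

Now compare the two sides of the arrow. On the right, O8 stands on both alkene carbons, and C2, C6 and O8 make up a three-membered ring. That ring is an epoxide with the methylthio group on C2 and the methyl group on C6. The carbon-sulfur bond and both methyl groups come through unchanged. O8 has given up both of its old partners, O7 and H8. H8 has not gone far: it ends up on O1, the old carbonyl oxygen. What remains of the peracid is acetic acid, but its two oxygens have swapped jobs. O1 is now the hydroxyl oxygen, and O7, once part of the peroxide link, is now the carbonyl oxygen.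

As someone who makes things, I read this as an oxygen transfer: O8 goes over to the double bond, and its hydrogen goes across to the far end of the acid. Counting the changes, three bonds form, two break and three change order, all in the same step. How high is the climb for that much reshuffling?

Energies are electronic, at B3LYP-D3(BJ)/def2-SVP; the barrier is counted from the complex of the two partners; each number in a solvent rests on single points at the gas-phase geometries and is set against the gas phase; 0.5 kcal/mol or less counts as about the same. For this step the calculation finds a barrier of 15.4 kcal/mol in the gas phase. In the conductor-like model acetonitrile lowers the barrier by 2.6 kcal/mol and toluene lowers it by 1.4 kcal/mol. In SMD acetonitrile lowers the barrier by 1.4 kcal/mol and toluene lowers it by 0.5 kcal/mol: the second counts as about the same as in the gas phase. The two continuum models part most for acetonitrile: SMD gives a barrier 1.2 kcal/mol higher than the conductor-like model. Charges are IAO charges. The named atoms are the alkene carbons C2 and C6 and, from the peracid, C4, O1, O7, O8 and H8; at them C6-O8 forms, C2-O8 forms, H8-O1 forms, O8-H8 breaks, O8-O7 breaks, C6-C2 drops to a single bond, C4-O1 drops to a single bond and O7-C4 rises to a double bond. Signs aside, the named atoms bear 0.13 e more charge at the transition state than at the reactant end of the path. In every 100 steps computed alike whose named atoms bear over 0.10 e more charge, signs aside, at the transition state, acetonitrile in the conductor-like model lowers the barrier in 64, raises it in 16 and leaves it about the same in 20: this step belongs to the 64 with the lower barrier; in SMD acetonitrile lowers this step's barrier.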